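In `COC(=O)[C:7]#[N+:9][N-:2]C.C1COC(C[C:5]#[CH:1])O1>>COC(=O)[c:7]1[n:9][n:2](C)[c:5](CC2OCCO2)[cH:1]1`, which bonds have to be made and which broken, and what does the calculation give for this step and for a further step of its class?

As drawn, from left to right, this step is a 1,3-dipolar cycloaddition of a nitrile imine to an alkyne.

Two bonds have to be made, C7-C1 and N2-C5, and no atom leaves a partner. The nitrile imine `C[N-:2][N+:9]#[C:7]C(=O)OC` is an open chain. Its carbon C7 is joined by a triple bond to N9, which carries a formal positive charge, and N9 is joined by a single bond to N2, which carries a formal negative charge. C7 bears a methyl ester group through the carbonyl carbon, N2 bears a methyl group, and N9 bears no substituent. The alkyne `[CH:1]#[C:5]CC1OCCO1` has a terminal triple bond between C1 and C5. C1 bears one hydrogen. C5 bears a methylene group, and this methylene leads to a carbon of a dioxolane, a five-membered ring with two oxygen atoms.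

The product `COC(=O)[c:7]1[cH:1][c:5](CC2OCCO2)[n:2](C)[n:9]1` is built on a new five-membered ring with two adjacent nitrogens and three carbons, and it carries no formal charges. The ring runs C7, N9, N2, C5, C1 and closes back to C7. Neither C7-N9 nor C1-C5 is a triple bond here: each stands as a bond of the new ring. C1, with its hydrogen, lies between the carbon that bears the ester group and the carbon that bears the methylene group. The methyl group on N2 stands next to that methylene group on C5.

Reaction energies are differences between the separate, relaxed molecules of the two sides; all energies are electronic energies in the gas phase; the geometries come from B3LYP-D3(BJ)/def2-SVP and stay the same at both levels.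

This step's reaction energy is -114.3 kcal/mol at M06-2X/def2-TZVP and -118.3 kcal/mol at ωB97M-V/def2-TZVP, a shift of -4.0 kcal/mol.

Within the class, over 384 counted steps, the shift has its median at -4.0 kcal/mol; -5.1 kcal/mol to -3.1 kcal/mol holds eight of ten; this step is among those counted and lies inside that span.

As to a further step of the class, the reaction energy at ωB97M-V/def2-TZVP is estimated as the one at M06-2X/def2-TZVP less 4.0 kcal/mol; the margin is 1.1 kcal/mol, that span's farthest reach from its median; the margin tells how well the one level can stand in for the other in this class, not how accurate either is.

Worked on this step, -114.3 kcal/mol less 4.0 kcal/mol makes -118.3 kcal/mol: the value at ωB97M-V/def2-TZVP, to the tenth.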